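`C[N:2]([C:8]#N)[C:5](=O)[OH:9]`

Three bonds carry this step. O9-C8 forms, while N2-C8 breaks and C5-O9 breaks. The starting material is `C[N:2]([C:8]#N)[C:5](=O)[OH:9]`: the nitrogen N2 bears a methyl group, the cyano carbon C8 and the carboxyl carbon C5, and C5 in turn holds the hydroxyl oxygen O9. The products are `C[N:2]=[C:5]=O` and `N#[C:8][OH:9]`. Reading the two sides against each other, the hydroxyl group leaves C5 and ends up on the cyano carbon, the cyano group leaves the nitrogen, and N2-C5 rises to a double bond. One molecule comes apart into two.

The atoms that have to meet are N2, C5, O9 and C8. At the saddle point the reacting atoms form a ring of four atoms, with the oxygen reaching across to the carbon on the other side of the nitrogen.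

What does a chemist want to know from such a result? How high is the climb to that saddle point? What does the fragmentation cost between the two ends of the path? And how does each answer depend on the level that is quoted with it?

A word on conventions is needed: the level is B3LYP-D3(BJ)/def2-SVP in the gas phase and the energies are given in electronic energy, unless something else is named; a barrier is counted from the minimum at the reactant end of the path. The saddle point and the minima on both sides were optimised there, and the other levels are single points on those structures.

At the geometry's own level the calculation finds a barrier in electronic energy above the minimum at the reactant end of the path at B3LYP-D3(BJ)/def2-SVP in the gas phase that comes to 70.5 kcal/mol. For the cost of the fragmentation it returns a reaction energy in electronic energy between the minima at the two ends of the path at B3LYP-D3(BJ)/def2-SVP in the gas phase that comes to 17.6 kcal/mol.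

Next comes the first of the two single-point levels, where the same step shows a barrier in electronic energy above the minimum at the reactant end of the path at M06-2X/def2-TZVP//B3LYP-D3(BJ)/def2-SVP in the gas phase that comes to 74.0 kcal/mol. Against the starting level, going from B3LYP-D3(BJ)/def2-SVP to M06-2X/def2-TZVP//B3LYP-D3(BJ)/def2-SVP, in electronic energy in the gas phase, raises the barrier, counted from the minimum at the reactant end of the path, by 3.5 kcal/mol. The two ends of the path are separated here by a reaction energy in electronic energy between the minima at the two ends of the path at M06-2X/def2-TZVP//B3LYP-D3(BJ)/def2-SVP in the gas phase that comes to 18.6 kcal/mol.

The remaining level assigns the step a barrier in electronic energy above the minimum at the reactant end of the path at ωB97M-V/def2-TZVP//B3LYP-D3(BJ)/def2-SVP in the gas phase that comes to 71.8 kcal/mol. Its companion number is a reaction energy in electronic energy between the minima at the two ends of the path at ωB97M-V/def2-TZVP//B3LYP-D3(BJ)/def2-SVP in the gas phase that comes to 19.9 kcal/mol. As for the difference from the geometry's own level, going from B3LYP-D3(BJ)/def2-SVP to ωB97M-V/def2-TZVP//B3LYP-D3(BJ)/def2-SVP, in electronic energy in the gas phase, raises the barrier, counted from the minimum at the reactant end of the path, by 1.4 kcal/mol.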